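`[CH2:6]=[N+:4]=[N-:1].CO/[CH:8]=[CH:5]/C`

The forecaster thought first of a dipole adding across a carbon-carbon double bond to close a ring. I follow that thought before I look at any number. The forecaster reasoned that the dipole reacts through its filled orbital, and it reasoned that this orbital weighs most on the carbon end. The forecaster judged the alkene, with its methoxy group, to be a poor electronic partner, since it thought both molecules rich in electrons. From that it expected a wide controlling orbital gap, and it expected the climb to exceed that of the same dipole with a plain alkene.

Next, the lengths. The forecaster reasoned that the methoxy group polarises the double bond, so that C8 should carry some positive character. The carbon end of the dipole should then find C8 the better contact, and the forecaster expected C6-C8 to be the shorter of the two new contacts. It expected N1-C5 to be the longer one, since it thought both of those ends rich in electrons. Both contacts should still be long, as the forecaster pictured reactants only slightly perturbed.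

Then the position of the saddle point. The forecaster reasoned that two pi bonds are traded for two sigma bonds and a ring, so the reaction should release much energy. It concluded that the transition state should lie early.

Now I set up the case myself. The structures are `[CH2:6]=[N+:4]=[N-:1]` and `C/[CH:5]=[CH:8]/OC`, and partner A is `[CH2:6]=[N+:4]=[N-:1]`, which bears N1, N4 and C6, and partner B is `C/[CH:5]=[CH:8]/OC`, which bears C5 and C8. I read the drawing. C6-C8 forms. N1-C5 forms. The product `CO[C@@H]1CN=N[C@H]1C` is a five-membered ring. I commit to that and move on to geometry.

At the saddle point the reacting atoms make a ring of five atoms. I take the carbon-carbon contact and find C6-C8 measuring 2.20 Å at the transition state. On this contact, the forecast of 2.22 Å for C6-C8 came out 0.02 Å too long, which counts as a hit. The optimised structure also has N1-C5 measuring 2.28 Å. The forecast of 2.40 Å for N1-C5 came out 0.12 Å too long, which counts as a hit.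

The saddle point is a proper one, with a single imaginary frequency of 506i cm-1. Good. Now the energy, and I need a convention for it: what follows is electronic energy at ωB97M-V/def2-TZVP on geometries from B3LYP-D3(BJ)/def2-SVP in the gas phase wherever nothing else is named, with each barrier counted from the separated molecules. The climb comes out as a barrier of 21.9 kcal/mol in electronic energy above the separated molecules at ωB97M-V/def2-TZVP//B3LYP-D3(BJ)/def2-SVP in the gas phase. For the height, then, the blind forecast of 17.5 kcal/mol for the barrier in electronic energy above the separated molecules at ωB97M-V/def2-TZVP//B3LYP-D3(BJ)/def2-SVP in the gas phase came out 4.4 kcal/mol too low.

The other side of the hill is a -36.6 kcal/mol reaction energy in electronic energy between the separate, relaxed molecules of the two sides at ωB97M-V/def2-TZVP//B3LYP-D3(BJ)/def2-SVP in the gas phase.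

How far have the new bonds come at the top? One note on definitions: the bond orders are of Wiberg's kind, in the IAO basis and the charges are IAO charges, at B3LYP-D3(BJ)/def2-SVP. In the calculation, C6-C8 stands at 38% of its change in bond order at the transition state, and N1-C5 stands at 32% of its change in bond order. I also note that on average the two forming bonds stand at 35% of their change in bond order. Where the saddle point lies along the path is my remaining question, and the blind forecast that the transition state would be early holds: the saddle point is early.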